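Student: In this cycloaddition, where does the transition state lie on the path, and in which order do the two new bonds close?

Tutor: Let us start at the reactant end, where the two molecules are still intact. One is `C=C[C:5]#[N+:7][O-:1]`. Its chain runs from a vinyl group to C5, then to N7, which carries a formal positive charge, then to O1, which carries a formal negative charge. The other is `C[N:9](C)/[CH:6]=[CH:8]/C=O`. Here the dimethylamino nitrogen N9 is attached to C6, C6 is doubly bonded to C8, and C8 carries the aldehyde group.

Now compare this with the product, `C=C[C:5]1=[N:7][O:1][C@H:8](C=O)[C@H:6]1[N:9](C)C`. It holds a ring of five atoms: C5, N7, O1, C8 and C6. To close that ring, two bonds form. C5-C6 forms between the carbon end of the three-atom chain and the carbon that bears the amino group. O1-C8 forms between the oxygen end and the carbon that bears the aldehyde group. Inside the ring, the C5-N7 triple bond drops to a double bond, and the C6-C8 double bond drops to a single bond. N9 stays outside the ring, attached to C6.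

That leaves your questions, plus one: how high is the climb? To answer them we need two conventions. On energies: unless something else is named, an energy here is an electronic energy at B3LYP-D3(BJ)/def2-SVP in the gas phase, and a barrier is counted from the complex of the two partners. On the bonds: the charges are IAO charges and the bond orders are of Wiberg's kind, in the IAO basis.

Begin the walk by looking at the two gaps that have to close, carbon to carbon and oxygen to carbon. In the calculation, 4% into the stretch of the path in which the bonds change, the electronic energy at B3LYP-D3(BJ)/def2-SVP in the gas phase stands at 20.3 kcal/mol above the complex of the two partners; C5-C6 is 2.42 Å long (bond order 0.08), O1-C8 is 2.57 Å long (0.04).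

Next, look for the top of the path. According to the computed path, the transition state lies at 36% of the stretch of the path in which the bonds change. The height there comes out as a barrier of 29.0 kcal/mol in electronic energy above the complex of the two partners at B3LYP-D3(BJ)/def2-SVP in the gas phase. On the same geometries, a second treatment yields a barrier of 30.6 kcal/mol in electronic energy above the complex of the two partners at ωB97M-V/def2-TZVP//B3LYP-D3(BJ)/def2-SVP in the gas phase.

How does each of the two new bonds stand at that top? There, at the transition state, O1-C8 is less advanced than C5-C6.

Does the same sequence apply to the whole path, or only to its highest point? As for the sequence, along the path O1-C8 lags behind C5-C6. You can pin this to two markers: C5-C6 is half changed at 40% of the stretch of the path in which the bonds change, whereas O1-C8 is half changed at 60% of that stretch.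

You may also ask whether an intermediate sits between the two closures. On that, the path has a single stage.

Finally, go to the product end and look again at the same two contacts, which by now belong to the ring. At this end, 98% into the stretch of the path in which the bonds change, the electronic energy at B3LYP-D3(BJ)/def2-SVP in the gas phase stands at 3.0 kcal/mol below the complex of the two partners; C5-C6 is 1.54 Å long (bond order 0.93), O1-C8 is 1.55 Å long (0.86).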